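Let us begin with what is on the board, `C[N:8]([SiH3:9])[CH:1]=[O:5]>>C/[N:8]=[CH:1]/[O:5][SiH3:9]`. N8 carries a methyl group and a silyl group, whose silicon is Si9. C1 sits between N8 and O5, double-bonded to O5, and its remaining substituent is a hydrogen. Reading across the arrow, Si9-O5 forms and Si9-N8 breaks. N8-C1 rises to a double bond, and C1-O5 drops to a single bond. So the silyl group moves from nitrogen to oxygen.

Now we make one change. The second member is `COc1ccc([C:1](=[O:5])[N:8](C)[SiH3:9])cc1`, with a 4-methoxyphenyl group on C1 in place of the hydrogen. That group stands next to both N8 and O5, the two atoms between which silicon moves.

What should this one group do? The forecaster reasoned that the hydrogen member would start from a strongly delocalized amide, with nitrogen firmly bound to silicon. The forecaster thought the aryl ring would compete for conjugation with the carbonyl and weaken that delocalization in the reactant. The methoxy group should push electron density through the ring toward the carbonyl, which would make O5 a better donor toward the approaching silicon. At the transition state C1 should carry some positive character, and a donor aryl could delocalize it while a hydrogen would offer nothing. The forecaster concluded that the 4-methoxyphenyl member would have the lower barrier, and it judged how wide that gap would be.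

Energies are given in electronic energy at ωB97M-V/def2-TZVP//B3LYP-D3(BJ)/def2-SVP in the gas phase, unless something else is named, and a barrier is counted from the reactant at its lowest located minimum. The blind forecast that the 4-methoxyphenyl member would have the lower barrier holds: the barrier in electronic energy above the reactant at its lowest located minimum at ωB97M-V/def2-TZVP//B3LYP-D3(BJ)/def2-SVP in the gas phase for the 4-methoxyphenyl member, 9.1 kcal/mol, is lower than that for the hydrogen member, 13.9 kcal/mol. As for the size of the difference, the blind forecast of 2.0 kcal/mol for the gap by which the 4-methoxyphenyl member would lie below the other, both barriers taken in electronic energy above the reactant at its lowest located minimum at ωB97M-V/def2-TZVP//B3LYP-D3(BJ)/def2-SVP in the gas phase, came out 2.8 kcal/mol too small. As one entry on the board, the barrier in electronic energy above the reactant at its lowest located minimum at ωB97M-V/def2-TZVP//B3LYP-D3(BJ)/def2-SVP in the gas phase of the 4-methoxyphenyl member lies 4.8 kcal/mol below that of the hydrogen member.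

Now we draw each transition state. The changed group sits on C1, and O5 is its neighbour. The bond to ask about next is the forming one, Si9-O5. For this bond, Si9-O5 at the transition state of the 4-methoxyphenyl member, 1.91 Å, is shorter than that bond at the transition state of the hydrogen member, 1.95 Å. Bond orders are Wiberg bond orders in the IAO basis and charges are IAO charges, at B3LYP-D3(BJ)/def2-SVP. Staying on the same oxygen, the charge on O5 at the transition state of the 4-methoxyphenyl member, -0.55 e, is more negative than that at the transition state of the hydrogen member, -0.51 e. Now we turn to the other end of the silyl group's move, N8 and the breaking Si9-N8. The two members are about the same in the Si9-N8 distance, the charge on Si9 and the charge on N8, all at the transition state. Along the path, the transition state is central in both members. At the product end of the step, the reaction energy in electronic energy between the separate, relaxed molecules of the two sides at ωB97M-V/def2-TZVP//B3LYP-D3(BJ)/def2-SVP in the gas phase for the hydrogen member, 2.6 kcal/mol, and that for the 4-methoxyphenyl member, 3.2 kcal/mol, are about the same. Finally, with the energies from the geometry method itself, the barrier in electronic energy above the reactant at its lowest located minimum at B3LYP-D3(BJ)/def2-SVP in the gas phase for the 4-methoxyphenyl member, 10.7 kcal/mol, is lower than that for the hydrogen member, 16.5 kcal/mol.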